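`O=[C:5]1[CH:8]=[C:7](c2ccccc2)[C@H:2]1c1cccnc1`

Start with what the drawing puts around the ring. C2 is the saturated ring carbon: it carries one hydrogen and a pyridine ring, joined through a ring carbon that stands one carbon away from the nitrogen. Its neighbour C7 carries a phenyl group and has no hydrogen. C8 carries one hydrogen, and C5 is the carbonyl carbon, bonded to C2 and to C8. The reaction as drawn is `O=[C:5]1[CH:8]=[C:7](c2ccccc2)[C@H:2]1c1cccnc1>>O=[C:5]=[CH:8]/[C:7](c1ccccc1)=[CH:2]/c1cccnc1`. As drawn, from left to right, this step is an electrocyclic ring opening of a cyclobutenone to a vinylketene.

The reactant is a four-membered carbocycle made of C5, C8, C7 and C2, with a ketone at C5 and a carbon-carbon double bond between C8 and C7. C2 is a stereocentre, and the drawing gives it one fixed configuration. The phenyl group and the pyridine ring are spectators in the drawing: each stays on its own carbon, and none of their ring bonds appears among the changes. The whole change sits in the four ring carbons. C5-C2 breaks, so the ring opens to a chain. C5-C8 rises to a double bond, C7-C2 rises to a double bond, and C8-C7 drops to a single bond. The product therefore has a ketene at its end, with C5 doubly bonded to both oxygen and C8. C2 now bears its hydrogen and the pyridine ring on an alkene carbon, so the stereocentre is gone, and the new alkene is drawn with one defined geometry.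

Both barriers are electronic energies in the gas phase, counted from the minimum at the reactant end of the path, on geometries from B3LYP-D3(BJ)/def2-SVP. This step's barrier reads 23.0 kcal/mol at M06-2X/def2-TZVP and 24.5 kcal/mol at ωB97M-V/def2-TZVP, a move by +1.5 kcal/mol. The class's own record, 91 steps computed alike: a median move of +0.9 kcal/mol, eight of ten from +0.6 kcal/mol to +1.5 kcal/mol: this step lies at the upper edge of that span. A next step of this class computed alike: its barrier at M06-2X/def2-TZVP plus the class's median, give or take 0.6 kcal/mol, is what to expect at ωB97M-V/def2-TZVP: it held in eight of ten or more of these steps. Held against this step: the sum, 23.9 kcal/mol, lies 0.6 kcal/mol from the barrier at ωB97M-V/def2-TZVP, 24.5 kcal/mol: inside the allowance.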